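Look at the two molecules as drawn before you think about any energy. In `O[CH:6]=[O:3]` the carbon C6 carries a hydroxyl group and a hydrogen, and it is doubly bonded to O3. In `N[C:2]#[C:9]O` a triple bond joins C2 and C9; an amino group sits on C2 and a hydroxyl group on C9. What has to happen to reach `N[C:2]1=[C:9](O)[O:3][CH:6]1O`? Two new bonds are needed: C2-C6 forms and C9-O3 forms. In the drawn product C6-O3 drops to a single bond, and C9-C2 is drawn as a double bond with its amino and hydroxyl groups still in place. How many reacting atoms are involved? Four, and at the saddle point these four atoms, C2, C6, O3 and C9, form a ring.

Now you need a convention for the energies. Keep this in mind: unless something else is named, an energy here is an electronic energy at B3LYP-D3(BJ)/def2-SVP in the gas phase, and a barrier is counted from the separated molecules. The saddle point and the minima on both sides were optimised there, and the remaining levels were evaluated as single points on those structures.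

Here are the open questions. How much does the height of this barrier move when you leave the geometry's own level? Which way does each change go? And what does the dispersion term do?

Start with the dispersion term, which is the only thing separating the two entries that share the same name and basis set. The calculation gives a clear statement: at B3LYP-D3(BJ)/def2-SVP, in electronic energy, the D3(BJ) dispersion term lowers the barrier, counted from the separated molecules, by 4.1 kcal/mol.

Next, go to a different level entirely. For this saddle point the calculation finds that in electronic energy in the gas phase, the change from B3LYP-D3(BJ)/def2-SVP to M06-2X/def2-TZVP//B3LYP-D3(BJ)/def2-SVP raises the barrier, counted from the separated molecules, by 8.1 kcal/mol.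

And the remaining level? The calculation finds that in electronic energy in the gas phase, the change from B3LYP-D3(BJ)/def2-SVP to ωB97M-V/def2-TZVP//B3LYP-D3(BJ)/def2-SVP raises the barrier, counted from the separated molecules, by 3.6 kcal/mol.

With the shifts in hand, you can ask for the heights themselves, taken in the same order. According to the calculation, with the saddle point and the minima on both sides kept as optimised at B3LYP-D3(BJ)/def2-SVP, the barrier in electronic energy above the separated molecules in the gas phase comes to 36.2 kcal/mol at B3LYP-D3(BJ)/def2-SVP, 40.3 kcal/mol at B3LYP/def2-SVP, 44.2 kcal/mol at M06-2X/def2-TZVP and 39.8 kcal/mol at ωB97M-V/def2-TZVP.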